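Here is the pair I have on the page: `Fc1ccccc1[C:2]#[N+:4][O-:3].CC(=O)[C:7]#[CH:9]>>CC(=O)[c:7]1[o:3][n:4][c:2](-c2ccccc2F)[cH:9]1`. Take the left-hand partner. C2 carries a benzene ring, and that ring has a fluorine on the carbon next to the one joined to C2. C2 is tied to N4 by a triple bond, N4 is drawn with a formal plus, and O3, sitting on N4, is drawn with a formal minus. Now the right-hand partner. C7 and C9 are the two ends of a triple bond. C7 carries the acetyl group, a ketone with a methyl on it, and C9 carries one hydrogen.

Matching the atoms across the arrow, C2 ends up bonded to C9, and O3 ends up bonded to C7. Two bonds form: C2-C9 and O3-C7. The product as drawn has a new five-membered ring. The fluorinated benzene ring stays on C2, the acetyl group stays on C7, and the hydrogen stays on C9.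

As drawn, from left to right, this step is a 1,3-dipolar cycloaddition of a nitrile oxide to an alkyne.

The drawing runs out here and the calculation takes over. The setting, unless another is named: electronic energy, B3LYP-D3(BJ)/def2-SVP, the gas phase, with a barrier measured from the complex of the two partners. Charges are IAO charges and bond orders are Wiberg bond orders in the IAO basis.

The atoms to watch are C2 and C9 on one side, O3 and C7 on the other. Where does the transition state lie? The transition state comes at 23% of the stretch of the path in which the bonds change. For C2-C9 and O3-C7 at that spot, the point at 23% of the stretch of the path in which the bonds change has an electronic energy at B3LYP-D3(BJ)/def2-SVP in the gas phase of 16.9 kcal/mol above the complex of the two partners, with 2.15 Å for C2-C9 (bond order 0.30), 2.44 Å for O3-C7 (0.16). Judged by how far the bond changes have come at the transition state, 19% on average (under 40% early, over 60% late), the transition state is early; the per cent of the stretch says where it lies on the way, which is another measure.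

How high is that climb? The calculation puts it at a 16.9 kcal/mol barrier at B3LYP-D3(BJ)/def2-SVP in the gas phase, in electronic energy, above the complex of the two partners, with an 18.9 kcal/mol barrier at ωB97M-V/def2-TZVP//B3LYP-D3(BJ)/def2-SVP in the gas phase, in electronic energy, above the complex of the two partners beside it.

Next come the two new bonds, C2-C9 and O3-C7. Do they change together or one after the other? Along the path O3-C7 lags behind C2-C9. C2-C9 reaches half of its change at 40% of the stretch of the path in which the bonds change, and O3-C7 reaches half of its change at 61% of that stretch. The path runs in one stage.

The same two bonds, C2-C9 and O3-C7, are the ones to read at the next stop: the point at 98% of the stretch of the path in which the bonds change has an electronic energy at B3LYP-D3(BJ)/def2-SVP in the gas phase of 55.5 kcal/mol below the complex of the two partners, with 1.47 Å for C2-C9 (bond order 1.18), 1.46 Å for O3-C7 (1.04).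

The path goes on beyond the point at 98% of that stretch: the energy there is still 17.5 kcal/mol above the minimum at the product end of the path. The calculation gives a reaction energy of -73.0 kcal/mol at B3LYP-D3(BJ)/def2-SVP in the gas phase, in electronic energy, between the minima at the two ends of the path.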